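`FC(F)(F)c1cccc([C:3]([S:9][CH2:5][CH:7]=[CH2:6])=[CH2:8])c1`

The aryl ring on C3 carries a trifluoromethyl group at the meta position. C3 also holds S9 and, through its double bond, the methylene end C8. On its other side, S9 holds the methylene C5, which is joined to C7, and C7 is double-bonded to the methylene end C6. The step as drawn is `FC(F)(F)c1cccc([C:3]([S:9][CH2:5][CH:7]=[CH2:6])=[CH2:8])c1>>FC(F)(F)c1cccc([C:3](=[S:9])[CH2:8][CH2:6][CH:7]=[CH2:5])c1`.

The step drawn here, read from left to right, is a Claisen-type [3,3]-sigmatropic rearrangement of an allyl vinyl or allyl aryl ether, sulfide or amine.

Which bonds change? The new bond C8-C6 forms, and S9-C5 breaks. C3-S9 rises to a double bond, and so does C5-C7. C8-C3 drops to a single bond, and so does C7-C6. At the saddle point the reacting atoms form a ring of six atoms, in a chair.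

What might the structures suggest about the height of the climb? The forecaster reasoned that a soft and polarizable sulfur would make the breaking bond easy to stretch.

And what of the energy balance? The forecaster argued that the weak carbon-sulfur pi bond would hold back the energy released. It thought that the strong new carbon-carbon single bond and the extra alkyl substitution on the thiocarbonyl carbon should tip the balance toward the product.

How high is the saddle point, then? Any count needs a convention. Energies are given in electronic energy at ωB97M-V/def2-TZVP//B3LYP-D3(BJ)/def2-SVP in the gas phase, unless something else is named, and a barrier is counted from the reactant at its lowest located minimum. The calculation arrives at a barrier in electronic energy above the reactant at its lowest located minimum at ωB97M-V/def2-TZVP//B3LYP-D3(BJ)/def2-SVP in the gas phase that comes to 25.7 kcal/mol. The blind forecast of 25.0 kcal/mol for the barrier in electronic energy above the reactant at its lowest located minimum at ωB97M-V/def2-TZVP//B3LYP-D3(BJ)/def2-SVP in the gas phase lies 0.7 kcal/mol under the calculated value and counts as a hit.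

From where else can the count start? The path itself offers a second starting point, and the count from there brings a barrier in electronic energy above the minimum at the reactant end of the path at ωB97M-V/def2-TZVP//B3LYP-D3(BJ)/def2-SVP in the gas phase that comes to 25.7 kcal/mol.

What does the level of theory do to this number? The barrier in electronic energy above the reactant at its lowest located minimum in the gas phase, always with the saddle point and the minima on both sides as optimised at B3LYP-D3(BJ)/def2-SVP, comes to 19.2 kcal/mol at B3LYP-D3(BJ)/def2-SVP, 19.3 kcal/mol at B3LYP/6-31G(d), 23.6 kcal/mol at M06-2X/def2-TZVP, 19.5 kcal/mol at PBE0-D3(BJ)/def2-SVP and 25.7 kcal/mol at ωB97M-V/def2-TZVP. Each level can also be set against the one that supplied the geometries. In electronic energy in the gas phase, the change from B3LYP-D3(BJ)/def2-SVP to B3LYP/6-31G(d)//B3LYP-D3(BJ)/def2-SVP moves the barrier, counted from the reactant at its lowest located minimum, by 0.1 kcal/mol, which counts as about the same. Next, in electronic energy in the gas phase, the change from B3LYP-D3(BJ)/def2-SVP to M06-2X/def2-TZVP//B3LYP-D3(BJ)/def2-SVP raises the barrier, counted from the reactant at its lowest located minimum, by 4.4 kcal/mol. Then, in electronic energy in the gas phase, the change from B3LYP-D3(BJ)/def2-SVP to PBE0-D3(BJ)/def2-SVP//B3LYP-D3(BJ)/def2-SVP moves the barrier, counted from the reactant at its lowest located minimum, by 0.3 kcal/mol, which counts as about the same.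

Where does the step lead? The step delivers a reaction energy in electronic energy between the separate, relaxed molecules of the two sides at ωB97M-V/def2-TZVP//B3LYP-D3(BJ)/def2-SVP in the gas phase that comes to -2.2 kcal/mol. The blind forecast of -9.0 kcal/mol for the reaction energy in electronic energy between the separate, relaxed molecules of the two sides at ωB97M-V/def2-TZVP//B3LYP-D3(BJ)/def2-SVP in the gas phase lies 6.8 kcal/mol under the calculated value. The path ends with a reaction energy in electronic energy between the minima at the two ends of the path at ωB97M-V/def2-TZVP//B3LYP-D3(BJ)/def2-SVP in the gas phase that comes to -2.2 kcal/mol. The step also shows a reaction energy in electronic energy between the minima at the two ends of the path at B3LYP-D3(BJ)/def2-SVP in the gas phase that comes to -4.4 kcal/mol.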